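Let us look at what sits on the ring in `Fc1cc(F)cc([C:8]2=[C:2](C(F)(F)F)[CH2:9][N:4]=[N:6][CH2:3]2)c1`. C8 carries the difluorophenyl ring, and C2 next to it carries the trifluoromethyl group. C3 and C9 are methylene carbons: C3 is bonded to C8, and C9 is bonded to C2. N6 is bonded to C3 and N4 to C9, and the two nitrogens share a double bond. C8 and C2 share the carbon-carbon double bond of the ring.

On our board the whole step stands as `Fc1cc(F)cc([C:8]2=[C:2](C(F)(F)F)[CH2:9][N:4]=[N:6][CH2:3]2)c1>>Fc1cc(F)cc([C:8]([C:2](C(F)(F)F)=[CH2:9])=[CH2:3])c1.[N:4]#[N:6]`.

The step drawn here, read from left to right, is a retro-Diels-Alder loss of dinitrogen from a 3,6-dihydropyridazine to a diene.

Two bonds break, C9-N4 and C3-N6. In the drawing C9-C2 and C8-C3 rise to double bonds, C2-C8 drops to a single bond, and N6-N4 becomes the triple bond of dinitrogen.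

From these structures one would expect a path in one stage. The forecaster reasoned that the electrons would move in a cycle, and it expected no intermediate. The forecaster argued that the two carbon-nitrogen bonds would need considerable stretching, so it expected a central transition state. The forecaster reasoned that the azo unit should gain its triple bond cheaply, and it expected a barrier lower on that account than for a hydrocarbon ring. The forecaster mistakenly argued that the aryl ring on C8 should delocalize developing radical character at C3 better than the trifluoromethyl group on C2 could at C9; in fact an allylic radical at C3 spreads to C2, not into the aryl ring on the middle carbon, C8. On that premise it expected C3-N6 to run ahead of C9-N4.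

Now we need two conventions on the board. What follows is electronic energy at B3LYP-D3(BJ)/def2-SVP in the gas phase wherever nothing else is named, with each barrier counted from the minimum at the reactant end of the path. Also, the bond orders are of Wiberg's kind, in the IAO basis.

We put our fingers on C9-N4 and C3-N6 and walk along the path: 25% into the stretch of the path in which the bonds change, the electronic energy at B3LYP-D3(BJ)/def2-SVP in the gas phase stands at 10.0 kcal/mol above the minimum at the reactant end of the path; C9-N4 is 1.80 Å long (bond order 0.63), C3-N6 is 1.79 Å long (0.64).

How high is the pass? The calculation gives a barrier of 10.4 kcal/mol in electronic energy above the minimum at the reactant end of the path at B3LYP-D3(BJ)/def2-SVP in the gas phase. Right beside it we write a barrier of 12.6 kcal/mol in electronic energy above the minimum at the reactant end of the path at ωB97M-V/def2-TZVP//B3LYP-D3(BJ)/def2-SVP in the gas phase. The blind forecast of 28.0 kcal/mol for the barrier in electronic energy above the minimum at the reactant end of the path at B3LYP-D3(BJ)/def2-SVP in the gas phase was 17.6 kcal/mol too high.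

Where does the transition state lie? The transition state lies at 29% of the stretch of the path in which the bonds change. The blind forecast that the transition state would be central does not hold: judged by how far the bond changes have come, the transition state is early.

Do C9-N4 and C3-N6 change one after the other? The forecast that C3-N6 would change before C9-N4 along the path does not hold: along the path C9-N4 and C3-N6 change together. At the saddle point, C9-N4 and C3-N6 are about equally far along at the transition state.

As for the shape of the path, the blind forecast that the path would run in one stage holds: the path has a single stage.

We look once more at C9-N4 and C3-N6 on the far side of the pass: 77% into the stretch of the path in which the bonds change, the electronic energy at B3LYP-D3(BJ)/def2-SVP in the gas phase stands at 11.6 kcal/mol below the minimum at the reactant end of the path; C9-N4 is 2.32 Å long (bond order 0.10), C3-N6 is 2.32 Å long (0.10).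

The point at 77% of that stretch is not the path's end: its energy stands 19.9 kcal/mol above the minimum at the product end of the path. We close with a reaction energy of -31.5 kcal/mol in electronic energy between the minima at the two ends of the path at B3LYP-D3(BJ)/def2-SVP in the gas phase. With the geometries unchanged, a better level, ωB97M-V/def2-TZVP, gives this step a reaction energy of -37.2 kcal/mol.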